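`C[C:4](=O)[O:1]/[C:5](C)=[CH:8]\[C:7](c1ccc(C#N)cc1)=[O:3]`

A: Take the groups on the left side. C5 bears a methyl group and O1, and O1 carries the acetyl carbon C4. C7 bears O3 and the aryl ring with its cyano group, and C8 joins C5 to C7.

B: And the step as drawn?

A: It is `C[C:4](=O)[O:1]/[C:5](C)=[CH:8]\[C:7](c1ccc(C#N)cc1)=[O:3]>>C[C:4](=O)[O:3]/[C:7](c1ccc(C#N)cc1)=[CH:8]\[C:5](C)=[O:1]`. O3-C4 forms and O1-C4 breaks. Along the backbone, C7-C8 rises to a double bond and C8-C5 drops to a single bond. C5-O1 rises to a double bond and O3-C7 drops to a single bond.

B: What kind of step do we call that?

A: As drawn, from left to right, this step is a 1,5-shift of an acyl group between the two oxygens of an enol ester of a 1,3-dicarbonyl compound.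

B: What would one expect from the structures alone?

A: The forecaster pictured a polar saddle point. It reasoned that the acetyl carbon would carry positive character and that the two oxygens would share negative character. It expected the gas phase to give that saddle point no stabilization. It thought the cyano group would make O3 a weaker nucleophile and raise the barrier slightly.

B: And the two ends of the step?

A: The forecaster argued that conjugation of the aryl ring with the carbon-carbon double bond should slightly outweigh the ketone conjugation of the reactant. It thought the electron-poor aryl ring should stabilize the enol ester carbon. It expected some cost from placing the aryl ring and the ester oxygen on one carbon. It expected the product to lie slightly below the reactant.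

B: Then the height. What convention do we count in?

A: Unless something else is named, an energy here is an electronic energy at ωB97M-V/def2-TZVP on geometries from B3LYP-D3(BJ)/def2-SVP in the gas phase, and a barrier is counted from the reactant at its lowest located minimum. On that footing, the calculation arrives at a barrier of 13.9 kcal/mol in electronic energy above the reactant at its lowest located minimum at ωB97M-V/def2-TZVP//B3LYP-D3(BJ)/def2-SVP in the gas phase. The blind forecast of 31.0 kcal/mol for the barrier in electronic energy above the reactant at its lowest located minimum at ωB97M-V/def2-TZVP//B3LYP-D3(BJ)/def2-SVP in the gas phase was 17.1 kcal/mol too high.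

B: The reactant end of the path is a starting point of its own. What stands there?

A: Counting from that end, the saddle point has a barrier of 13.9 kcal/mol in electronic energy above the minimum at the reactant end of the path at ωB97M-V/def2-TZVP//B3LYP-D3(BJ)/def2-SVP in the gas phase.

B: Now keep the geometries and change the level.

A: Keeping the structures of the saddle point and of the minima on both sides as B3LYP-D3(BJ)/def2-SVP gave them, the barrier in electronic energy above the reactant at its lowest located minimum in the gas phase is 12.1 kcal/mol at B3LYP-D3(BJ)/def2-SVP, 15.7 kcal/mol at M06-2X/6-311+G(d,p), 14.2 kcal/mol at ωB97X-D/6-311+G(d,p), 14.8 kcal/mol at ωB97X-D/def2-SVP and 13.9 kcal/mol at ωB97M-V/def2-TZVP.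

B: How does each compare with the level of the geometries?

A: In electronic energy in the gas phase, the change from B3LYP-D3(BJ)/def2-SVP to M06-2X/6-311+G(d,p)//B3LYP-D3(BJ)/def2-SVP raises the barrier, counted from the reactant at its lowest located minimum, by 3.6 kcal/mol. Next, in electronic energy in the gas phase, the change from B3LYP-D3(BJ)/def2-SVP to ωB97X-D/6-311+G(d,p)//B3LYP-D3(BJ)/def2-SVP raises the barrier, counted from the reactant at its lowest located minimum, by 2.1 kcal/mol. Likewise, in electronic energy in the gas phase, the change from B3LYP-D3(BJ)/def2-SVP to ωB97X-D/def2-SVP//B3LYP-D3(BJ)/def2-SVP raises the barrier, counted from the reactant at its lowest located minimum, by 2.8 kcal/mol.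

B: Where does the step lead?

A: The path closes with a 0.4 kcal/mol reaction energy in electronic energy between the minima at the two ends of the path at ωB97M-V/def2-TZVP//B3LYP-D3(BJ)/def2-SVP in the gas phase. Beside it stands a 0.3 kcal/mol reaction energy in electronic energy between the minima at the two ends of the path at B3LYP-D3(BJ)/def2-SVP in the gas phase. The calculation adds a 0.3 kcal/mol reaction energy in electronic energy between the separate, relaxed molecules of the two sides at ωB97M-V/def2-TZVP//B3LYP-D3(BJ)/def2-SVP in the gas phase. The blind forecast of -1.5 kcal/mol for the reaction energy in electronic energy between the separate, relaxed molecules of the two sides at ωB97M-V/def2-TZVP//B3LYP-D3(BJ)/def2-SVP in the gas phase was 1.8 kcal/mol too low, which counts as a hit.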